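`COC[C:2]#[N+:3][CH-:7][C:6](C)=[C:10](C)[CH3:5]>>COC/[CH:2]=[N:3]/[CH:7]=[C:6](/C)[C:10](C)=[CH2:5]`

`C[C:10]([CH3:5])=[C:6](C)[CH-:7][N+:3]#[C:2]C#N>>C[C:10](=[CH2:5])/[C:6](C)=[CH:7]\[N:3]=[CH:2]\C#N`

The two reactions drawn here belong to one class: read from left to right, each is a [1,6] shift of hydrogen from a methyl group, cis to the dipole on the far carbon of the vinyl group, to the nitrile carbon of a C-vinyl nitrile ylide, giving a 2-azatriene.

Both reactions share one chain of atoms: C2 is triply bonded to N3, N3 is joined to C7, C7 to C6, and C6 is doubly bonded to C10. N3 carries the formal positive charge and C7 the formal negative charge. C6 bears one methyl group; C10 bears another methyl group and the methyl carbon C5, which holds the migrating hydrogen H5. In the methoxymethyl member and in the cyano member alike, the H5-C5 bond breaks and the H5-C2 bond forms. In the same step C5-C10 rises to a double bond, C6-C7 rises to a double bond and C10-C6 drops to a single bond, while the triple bond at C2 becomes a double bond to N3 and both formal charges disappear. The one group that is changed sits on C2: a methoxymethyl group in the methoxymethyl member, a cyano group in the cyano member. C2 is the atom that gains the bond to the former H5. The varied group stands directly on this reacting atom. Each product carries H5 and the varied group on C2, a double bond from C2 to N3, a single bond from N3 to C7, and a methylene end at C5.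

No structure is optimised anew for either level: the geometries are those of B3LYP-D3(BJ)/def2-SVP; the zero of both barriers is the reactant at its lowest located minimum; the kind of energy and the medium stay the same throughout: electronic energy, in the gas phase; gaps of 1.0 kcal/mol or less are left uncalled.

The methoxymethyl member's barrier stands at 16.1 kcal/mol and the cyano member's at 17.5 kcal/mol at M06-2X/def2-TZVP; the methoxymethyl member's is the lower by 1.4 kcal/mol.

At ωB97M-V/def2-TZVP, the methoxymethyl member has a barrier of 15.0 kcal/mol and the cyano member one of 16.6 kcal/mol, a gap of 1.6 kcal/mol with the methoxymethyl member as the lower.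

The change from M06-2X/def2-TZVP to ωB97M-V/def2-TZVP moves the methoxymethyl member's barrier by -1.1 kcal/mol and the cyano member's by -0.9 kcal/mol; the cyano member's barrier less the methoxymethyl member's makes a gap of +1.4 kcal/mol before the change and of +1.6 kcal/mol after, a move of 0.2 kcal/mol.

Across 123 counted pairs of 113 reactions in this class, barriers move by 0.9 kcal/mol in the median, gaps by 0.1 kcal/mol, each taken without its sign; in eight of ten pairs the gap moves by 0.4 kcal/mol at most; of the 40 pairs whose gap is called at M06-2X/def2-TZVP, the order at ωB97M-V/def2-TZVP is the same in 38, the reverse in none and too close to call in 2; this pair is one of those counted.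

With a further pair of the class in view, the estimate of the gap at ωB97M-V/def2-TZVP is the gap at M06-2X/def2-TZVP, to within 0.4 kcal/mol in eight cases of ten; the barriers themselves move at least twice as far: 0.9 kcal/mol in the median against 0.1 kcal/mol; these numbers are on the change of level alone, not on how true either level is.

With 0.2 kcal/mol, the move of this pair's gap lies within the allowance of 0.4 kcal/mol; the methoxymethyl member has the lower barrier at M06-2X/def2-TZVP and at ωB97M-V/def2-TZVP alike: the order holds.

How often such an estimate holds was counted on some computed cases of the class; for further cases it may hold less often.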